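The two reactions share one partner, the nitrile sulfide `CCC[C:5]#[N+:3][S-:9]`, in which C5 carries a propyl chain and is bonded to N3, and N3 to the terminal sulfur S9. The alkene partner is `[CH2:2]=[CH:4]C(N)=O` in the carbamoyl member and `[CH2:2]=[CH:4]C=O` in the formyl member. In both alkenes, C2 is the unsubstituted methylene end of the carbon-carbon double bond and C4 is the carbon that carries the varied group. Two bonds form, C5-C4 and S9-C2, which gives the ring of `CCC[C:5]1=[N:3][S:9][CH2:2][C@@H:4]1C(N)=O` in the carbamoyl member and of `CCC[C:5]1=[N:3][S:9][CH2:2][C@H:4]1C=O` in the formyl member. The change therefore stands directly on a reacting atom: C4 gains a bond, and the carbamoyl group holds a nitrogen on its carbonyl carbon where the formyl group holds a hydrogen.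

From these structures the forecaster reasoned that the nitrile sulfide would respond to the pull of the group on C4 on the electron density of the alkene. It reasoned that the formyl group would be the stronger acceptor of the two. The carbamoyl nitrogen was expected to donate into its carbonyl and to leave C4 a less electrophilic site for C5, though here the forecaster mistook C4 for the electrophilic end, which in both alkenes is C2. The forecaster argued that charge transfer from the nitrile sulfide into the alkene should then be easier with the formyl group. The forecaster expected the formyl member to have the lower barrier and guessed a size for the gap.

Energies are given in electronic energy at ωB97M-V/def2-TZVP//B3LYP-D3(BJ)/def2-SVP in the gas phase, unless something else is named, and a barrier is counted from the separated molecules. The blind forecast that the formyl member would have the lower barrier holds: the barrier in electronic energy above the separated molecules at ωB97M-V/def2-TZVP//B3LYP-D3(BJ)/def2-SVP in the gas phase for the carbamoyl member, 2.7 kcal/mol, is higher than that for the formyl member, 1.5 kcal/mol. As to the size of the gap, the blind forecast of 2.0 kcal/mol for the gap by which the formyl member would lie below the other, both barriers taken in electronic energy above the separated molecules at ωB97M-V/def2-TZVP//B3LYP-D3(BJ)/def2-SVP in the gas phase, came out 0.8 kcal/mol too large, which counts as a hit. In the calculation, the barrier in electronic energy above the separated molecules at ωB97M-V/def2-TZVP//B3LYP-D3(BJ)/def2-SVP in the gas phase of the carbamoyl member lies 1.2 kcal/mol above that of the formyl member.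

The transition states come next, and the place to look is the pair of forming bonds, beginning with C5-C4 at the atom that carries the group and then S9-C2 at the methylene end. The charges are IAO charges and the bond orders are of Wiberg's kind, in the IAO basis, at B3LYP-D3(BJ)/def2-SVP. The two members are about the same in the share of its change in bond order that C5-C4 has made, the share of its change in bond order that S9-C2 has made, the charge on C5, the charge on C4 and the charge on C2, all at the transition state. Within the carbamoyl member, at the transition state of the carbamoyl member, S9-C2 and C5-C4 are about equally far along. On the position of the saddle point along the path, the transition state is early in both members.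

The other end of the step is the product ring, with C4-C2 drawn as a single bond and C5-N3 as a double bond. For that end of the step, the reaction energy in electronic energy between the separate, relaxed molecules of the two sides at ωB97M-V/def2-TZVP//B3LYP-D3(BJ)/def2-SVP in the gas phase for the carbamoyl member, -50.0 kcal/mol, is lower than that for the formyl member, -46.7 kcal/mol.

Next comes the sulfur S9, which closes onto C2. At the saddle point, the charge on S9 at the transition state of the carbamoyl member, 0.01 e, is more negative than that at the transition state of the formyl member, 0.07 e. Does the barrier go along with the charge on S9 at the transition state?

In this pair the lower barrier in electronic energy above the separated molecules at ωB97M-V/def2-TZVP//B3LYP-D3(BJ)/def2-SVP in the gas phase goes with the more positive charge on S9 at the transition state.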